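`CC(C)/[CH:8]=[S+:7]/[O-:1].C/[CH:2]=[CH:5]\c1ccco1`

Five atoms, C8, S7, O1, C2 and C5, make up the ring in which the bonds change at the saddle point of `CC(C)/[CH:8]=[S+:7]/[O-:1].C/[CH:2]=[CH:5]\c1ccco1>>CC(C)[C@H:8]1[S:7][O:1][C@H:2](C)[C@@H:5]1c1ccco1`. As drawn, from left to right, this step is a 1,3-dipolar cycloaddition of a sulfine (a thiocarbonyl oxide) to an alkene. On the left, the sulfine `CC(C)/[CH:8]=[S+:7]/[O-:1]` carries an isopropyl group on C8, a formal plus charge on S7 and a formal minus charge on O1. Its partner `C/[CH:2]=[CH:5]\c1ccco1` has a methyl group on C2 and a furan ring on C5. Reading across the arrow, two bonds form: C8-C5 and O1-C2. C8-S7 drops to a single bond, and C5-C2 drops to a single bond. In the product `CC(C)[C@H:8]1[S:7][O:1][C@H:2](C)[C@@H:5]1c1ccco1`, the isopropyl group stays on C8, the methyl group on C2 and the furan ring on C5. The saddle point is exo, with the methyl group as the reference group.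

Anyone who makes molecules has two plain questions here. How high is the barrier to bringing these two molecules together, and how much energy comes out when the ring is made? And how far do those two numbers differ when the level changes while the structures stay put?

The saddle point and the minima on both sides were optimised at B3LYP-D3(BJ)/def2-SVP in gas phase, and each further level is a single point on those structures. The level is B3LYP-D3(BJ)/def2-SVP in the gas phase and the energies are given in electronic energy, unless something else is named; a barrier is counted from the separated molecules. For the structures' own level, the calculation gives a barrier in electronic energy above the separated molecules at B3LYP-D3(BJ)/def2-SVP in the gas phase that comes to 7.8 kcal/mol. On the product side stands a reaction energy in electronic energy between the separate, relaxed molecules of the two sides at B3LYP-D3(BJ)/def2-SVP in the gas phase that comes to -41.7 kcal/mol.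

The first single point brings a barrier in electronic energy above the separated molecules at B3LYP/6-31G(d)//B3LYP-D3(BJ)/def2-SVP in the gas phase that comes to 19.5 kcal/mol. The ring closure there comes with a reaction energy in electronic energy between the separate, relaxed molecules of the two sides at B3LYP/6-31G(d)//B3LYP-D3(BJ)/def2-SVP in the gas phase that comes to -29.6 kcal/mol. Set beside the starting figure, in electronic energy in the gas phase, the change from B3LYP-D3(BJ)/def2-SVP to B3LYP/6-31G(d)//B3LYP-D3(BJ)/def2-SVP raises the barrier, counted from the separated molecules, by 11.7 kcal/mol.

The next single point keeps the basis set of the one before and brings a barrier in electronic energy above the separated molecules at B3LYP-D3(BJ)/6-31G(d)//B3LYP-D3(BJ)/def2-SVP in the gas phase that comes to 8.3 kcal/mol. For the ring closure it has a reaction energy in electronic energy between the separate, relaxed molecules of the two sides at B3LYP-D3(BJ)/6-31G(d)//B3LYP-D3(BJ)/def2-SVP in the gas phase that comes to -40.7 kcal/mol. Beside that same starting figure, in electronic energy in the gas phase, the change from B3LYP-D3(BJ)/def2-SVP to B3LYP-D3(BJ)/6-31G(d)//B3LYP-D3(BJ)/def2-SVP moves the barrier, counted from the separated molecules, by 0.5 kcal/mol, which counts as about the same.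

Two further functionals come with a different basis set, the same one for both. The first of them brings a barrier in electronic energy above the separated molecules at M06-2X/def2-TZVP//B3LYP-D3(BJ)/def2-SVP in the gas phase that comes to 19.0 kcal/mol. Its ring closure comes with a reaction energy in electronic energy between the separate, relaxed molecules of the two sides at M06-2X/def2-TZVP//B3LYP-D3(BJ)/def2-SVP in the gas phase that comes to -35.2 kcal/mol. Once again against the starting figure, in electronic energy in the gas phase, the change from B3LYP-D3(BJ)/def2-SVP to M06-2X/def2-TZVP//B3LYP-D3(BJ)/def2-SVP raises the barrier, counted from the separated molecules, by 11.2 kcal/mol.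

The second of them brings a barrier in electronic energy above the separated molecules at ωB97M-V/def2-TZVP//B3LYP-D3(BJ)/def2-SVP in the gas phase that comes to 18.5 kcal/mol. Its ring closure comes with a reaction energy in electronic energy between the separate, relaxed molecules of the two sides at ωB97M-V/def2-TZVP//B3LYP-D3(BJ)/def2-SVP in the gas phase that comes to -35.6 kcal/mol. And for this final single point, in electronic energy in the gas phase, the change from B3LYP-D3(BJ)/def2-SVP to ωB97M-V/def2-TZVP//B3LYP-D3(BJ)/def2-SVP raises the barrier, counted from the separated molecules, by 10.7 kcal/mol.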